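What happens along the path of the step `C[N:3]([SiH3:4])[C:5](c1ccc(Br)cc1)=[O:6]>>C/[N:3]=[C:5](\c1ccc(Br)cc1)[O:6][SiH3:4]`, and how high is its barrier?

In the drawn reactant, N3 carries a methyl group and the silyl group with Si4, and N3 is also bonded to C5. C5 carries a bromophenyl ring and is doubly bonded to O6. In the drawn product, Si4 sits on O6, and N3 keeps its methyl group. The Si4-O6 bond forms and the Si4-N3 bond breaks. The N3-C5 bond rises to a double bond, and the C5-O6 bond drops to a single bond. The step drawn here, read from left to right, is a 1,3-shift of a silyl group from nitrogen to oxygen.

The forecaster pictured silicon bonded to N3 and O6 at once in the transition state. The forecaster reasoned that silicon would tolerate five neighbours, so the path should pass through a single saddle point with no intermediate. The forecaster argued that silicon could accept oxygen while still holding nitrogen, so the order of Si4-O6 should change ahead of the order of Si4-N3. The saddle point should lie near the middle of the path. The forecaster also guessed a height for the barrier.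

The calculation can now be followed from the reactant end, and the two bonds to watch are those around Si4. What follows is electronic energy at B3LYP-D3(BJ)/def2-SVP in the gas phase, with each barrier counted from the minimum at the reactant end of the path, wherever nothing else is named. The bond orders are of Wiberg's kind, in the IAO basis. On the climb the atom to read is Si4, and at 25% of the stretch of the path in which the bonds change, the electronic energy at B3LYP-D3(BJ)/def2-SVP in the gas phase is 5.6 kcal/mol above the minimum at the reactant end of the path, with Si4-O6 at 2.12 Å (bond order 0.24), Si4-N3 at 1.87 Å (0.69).

Where does the transition state lie? The transition state lies at 48% of the stretch of the path in which the bonds change. As for the character of that saddle point, the blind forecast that the transition state would be central holds: the two forming and breaking bonds have made 53% of their change in bond order at the transition state, on average: by that measure (under 40% early, over 60% late) it is central; where it lies on the way, in per cent of the stretch, is another measure.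

Do Si4-O6 and Si4-N3 change together or one after the other? The blind forecast that Si4-O6 would change before Si4-N3 along the path stays open: the calculation does not settle it.

How high is the saddle point? The energies on the geometry from the path give a 10.1 kcal/mol barrier at ωB97M-V/def2-TZVP//B3LYP-D3(BJ)/def2-SVP in the gas phase, in electronic energy, above the minimum at the reactant end of the path, and the path's own profile has an 11.7 kcal/mol barrier at B3LYP-D3(BJ)/def2-SVP in the gas phase, in electronic energy, above the minimum at the reactant end of the path. The blind forecast of 20.0 kcal/mol for the barrier in electronic energy above the minimum at the reactant end of the path at B3LYP-D3(BJ)/def2-SVP in the gas phase lies 8.3 kcal/mol over the calculated value.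

Beyond the saddle point the atom to read is again Si4, and at 99% of the stretch of the path in which the bonds change, the electronic energy at B3LYP-D3(BJ)/def2-SVP in the gas phase is 5.7 kcal/mol above the minimum at the reactant end of the path, with Si4-O6 at 1.74 Å (bond order 0.70), Si4-N3 at 2.54 Å (0.13). The calculation finds a 4.7 kcal/mol reaction energy at B3LYP-D3(BJ)/def2-SVP in the gas phase, in electronic energy, between the minima at the two ends of the path.

How many stages does the path have? The blind forecast that the path would run in one stage holds: the path runs in one stage.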